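`O=[C:9]1[CH2:2][CH:7]=[C:4](C2CC2)[C@@H:6](c2ccccc2)[O:5]1>>O=[C:9]=[O:5].c1ccc(/[CH:6]=[C:4](/C2CC2)[CH:7]=[CH2:2])cc1`

`O=[C:9]1[CH2:2][CH:7]=[C:4](Cl)[C@H:6](c2ccccc2)[O:5]1>>O=[C:9]=[O:5].Cl/[C:4]([CH:7]=[CH2:2])=[CH:6]/c1ccccc1`

The two reactions shown share their class: either one, taken from left to right as drawn, is a retro-hetero-Diels-Alder loss of carbon dioxide from a 3,6-dihydro-2-pyranone to a diene.

Same skeleton and same atom labels in both, so one telling does for the two. The left-hand side of each reaction is a single molecule: a six-membered ring with one ring oxygen, one carbonyl group, one double bond and a phenyl group. Reading round the ring: C9 carries the carbonyl oxygen; C2 is a methylene; C7 and C4 share the ring double bond; C6 bears the phenyl group; O5 closes back to C9. The right-hand side of each holds two molecules: carbon dioxide, built from C9, O5 and the carbonyl oxygen, and an open-chain diene running C2, C7, C4, C6, with the methylene end at C2 and the phenyl group at the other end on C6.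

Two bonds of the left-hand side are lost: C2-C9 breaks and C6-O5 breaks. C2-C7 rises to a double bond, C4-C6 rises to a double bond, O5-C9 rises to a double bond, and C7-C4 drops to a single bond.

The one group that differs is the substituent on C4: a cyclopropyl group in the cyclopropyl member, a chlorine atom in the chloro member. On the left-hand side it sits on an end of the ring double bond, on an atom whose bonds to C7 and C6 both change, and next to C6, which loses O5. On the right-hand side it sits on the same C4, now an inner diene carbon, singly bonded to C7 and doubly bonded to C6.

The four reaction energies are electronic energies, computed for the gas phase; two reaction energies within 1.0 kcal/mol of each other are too close to call; otherwise the more negative one is named as the lower; right-hand side less left-hand side, taken between the separate, relaxed molecules of the two sides: that is either member's reaction energy; structures are not part of the comparison: reactants and products are those optimised at B3LYP-D3(BJ)/def2-SVP for both levels.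

The cyclopropyl member's reaction energy at B3LYP-D3(BJ)/def2-SVP amounts to 3.0 kcal/mol, the chloro member's to -0.1 kcal/mol: a difference of 3.1 kcal/mol, and the chloro member lies lower.

For the reaction energy at ωB97M-V/def2-TZVP the calculation returns 3.8 kcal/mol for the cyclopropyl member and 0.8 kcal/mol for the chloro member; the difference comes to 3.0 kcal/mol, and the lower value belongs to the chloro member.

Run the chloro member's reaction forwards and the cyclopropyl member's backwards, on paper: the energy of that exchange is the chloro member's reaction energy less the cyclopropyl member's.

The step from B3LYP-D3(BJ)/def2-SVP to ωB97M-V/def2-TZVP changes the reaction energy of the cyclopropyl member by +0.8 kcal/mol and that of the chloro member by +0.9 kcal/mol; that takes the difference from -3.1 kcal/mol to -3.0 kcal/mol: a change of 0.1 kcal/mol.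

From 306 reactions of this class 387 pairs were formed and counted: one reaction energy shifts by 1.3 kcal/mol and a pair's difference by 0.4 kcal/mol (median sizes); in eight pairs out of ten the difference changes by 1.2 kcal/mol at most; 285 pairs can be ranked at B3LYP-D3(BJ)/def2-SVP, and at ωB97M-V/def2-TZVP the ranking is unchanged in 254, reversed in none and lost, as too close, in 31; this pair was itself counted.

Looking ahead to the next pair of this class, take the difference at ωB97M-V/def2-TZVP to be its value at B3LYP-D3(BJ)/def2-SVP: within 1.2 kcal/mol of that value eight times out of ten; of the 285 ranked pairs the ranking survives in 254; the 0.4 kcal/mol of a difference compares with 1.3 kcal/mol for a reaction energy on its own: at least double; the accuracy of either level is not what these counts test.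

Held against that rule, this pair's difference changes by 0.1 kcal/mol, within the rule's 1.2 kcal/mol; and the chloro member keeps the lower reaction energy from B3LYP-D3(BJ)/def2-SVP to ωB97M-V/def2-TZVP.

How often such an estimate holds was counted on some computed cases of the class; for further cases it may hold less often.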